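`Fc1ccccc1[C:7]#[N+:4][S-:8].C[C:6]#[C:2]Br`

Question: how does a halogen on the aryl ring, varied in kind and in place, alter the barrier for the addition of an aryl nitrile sulfide to `C[C:6]#[C:2]Br`, and which other quantities change from member to member?

On the nitrile sulfide, C7 carries the aryl ring and is joined to N4, which carries the terminal sulfur S8. On the alkyne, C2 carries the bromine and C6 carries the methyl group. Written for the 2-fluorophenyl member, the reaction is `Fc1ccccc1[C:7]#[N+:4][S-:8].C[C:6]#[C:2]Br>>C[c:6]1[s:8][n:4][c:7](-c2ccccc2F)[c:2]1Br`. Two bonds form, C7-C2 and S8-C6, while C7-N4 and C2-C6, drawn as triple bonds at the start, end up inside the new ring. The product, `Cc1snc(-c2ccccc2F)c1Br`, is a five-membered ring with sulfur and nitrogen side by side. In it the aryl ring and the bromine stand on neighbouring ring atoms, and the methyl group stands next to sulfur.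

What varies is the group on C7. The four nitrile sulfides are the 2-fluorophenyl member `Fc1ccccc1[C:7]#[N+:4][S-:8]`, the 4-chlorophenyl member `[S-:8][N+:4]#[C:7]c1ccc(Cl)cc1`, the 4-fluorophenyl member `Fc1ccc([C:7]#[N+:4][S-:8])cc1` and the 2-chlorophenyl member `[S-:8][N+:4]#[C:7]c1ccccc1Cl`. The 2-fluorophenyl and 2-chlorophenyl members carry the halogen on the ring carbon next to the one bonded to C7. The 4-chlorophenyl and 4-fluorophenyl members carry it three ring bonds away from that carbon.

From the structures one would expect the filled orbital of the nitrile sulfide to push into the empty orbital of the alkyne. The forecaster reasoned that anything pulling density out of the nitrile sulfide would raise the barrier. The fluorine of the 4-fluorophenyl member was thought to be nearly neutral, with its inductive pull offset by lone-pair donation into the ring. The chlorine of the 4-chlorophenyl member should withdraw more on balance and should slow the addition slightly. The halogens of the 2-fluorophenyl and 2-chlorophenyl members would exert their pull from closer to C7. The forecaster argued that they would also interfere with the geometry. It pictured C7 bending toward C2 and the halogen being pushed toward the bromine, and it expected the aryl ring to twist and give up some conjugation at the transition state. That penalty should be small for fluorine and should be worse for chlorine. The forecaster judged that the barriers would rise from the 4-fluorophenyl member through the 4-chlorophenyl member and the 2-fluorophenyl member to the 2-chlorophenyl member.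

Now the barriers. Unless something else is named, an energy here is an electronic energy at ωB97M-V/def2-TZVP on geometries from B3LYP-D3(BJ)/def2-SVP in the gas phase, and a barrier is counted from the separated molecules. The blind forecast that the barriers would rise in the order the 4-fluorophenyl member, the 4-chlorophenyl member, the 2-fluorophenyl member and the 2-chlorophenyl member stays open: the calculation does not settle it: in rising order of the barrier in electronic energy above the separated molecules at ωB97M-V/def2-TZVP//B3LYP-D3(BJ)/def2-SVP in the gas phase: the 2-chlorophenyl member, 11.8 kcal/mol, and the 2-fluorophenyl member, 12.2 kcal/mol, and the 4-chlorophenyl member, 12.5 kcal/mol, and the 4-fluorophenyl member, 12.5 kcal/mol, about the same. The series spans a range of 0.7 kcal/mol between the lowest and the highest value of the barrier in electronic energy above the separated molecules at ωB97M-V/def2-TZVP//B3LYP-D3(BJ)/def2-SVP in the gas phase in the series. The energies of the geometry optimisations themselves give a range of 0.7 kcal/mol between the lowest and the highest value of the barrier in electronic energy above the separated molecules at B3LYP-D3(BJ)/def2-SVP in the gas phase in the series.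

What does the reaction energy do from member to member? In rising order of the reaction energy in electronic energy between the separate, relaxed molecules of the two sides at ωB97M-V/def2-TZVP//B3LYP-D3(BJ)/def2-SVP in the gas phase: the 2-fluorophenyl member, -89.9 kcal/mol, and the 4-chlorophenyl member, -89.6 kcal/mol, and the 2-chlorophenyl member, -89.5 kcal/mol, and the 4-fluorophenyl member, -89.3 kcal/mol, about the same.

Now the transition state. By bond order is meant the Wiberg bond order in the IAO basis, at B3LYP-D3(BJ)/def2-SVP. How far have the two new bonds come? The transition state is early in all four members. The optimised structures show 2.37 Å for C7-C2 and 2.73 Å for S8-C6 at the transition state of the 2-fluorophenyl member and 2.38 Å for C7-C2 and 2.72 Å for S8-C6 at the transition state of the 4-chlorophenyl member. The remaining two members have 2.37 Å for C7-C2 and 2.72 Å for S8-C6 at the transition state of the 4-fluorophenyl member and 2.36 Å for C7-C2 and 2.73 Å for S8-C6 at the transition state of the 2-chlorophenyl member. In bond order, C7-C2 has covered 17% of the way to its product bond order at the transition state of the 2-fluorophenyl member, and S8-C6 has covered 19% of the way to its product bond order. S8-C6 and C7-C2 are about equally far along at the transition state of the 2-fluorophenyl member. Of the remaining members, at the transition state of the 4-chlorophenyl member, S8-C6 and C7-C2 are about equally far along, and at the transition state of the 4-fluorophenyl member, S8-C6 and C7-C2 are about equally far along. At the transition state of the 2-chlorophenyl member, S8-C6 and C7-C2 are about equally far along.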